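In `C[C:6](C[C@@H:9](C)[C:4](=O)O)=[O:5]>>C[C@:6]1([O:5][C:4](=O)O)C[C@H:9]1C`, the reactant is a keto carboxylic acid: as drawn, C6 carries a methyl group and the carbonyl oxygen O5, and the stereocentre of the chain, C9, carries a methyl group, a hydrogen and the carboxyl carbon C4. The class of this step gathers steps that start from one molecule, drawn from two public data sets and recomputed alike, in each of which, as here, a carbon-carbon bond forms, a carbon-oxygen bond forms, a carbon-carbon bond breaks and a carbon-oxygen double bond becomes a single bond. The class takes in which changing bonds share an atom and leaves out all else in a structure; in size the members go up to 10 non-hydrogen atoms. In the reactant C6 and C9 are joined through one methylene group. C4 bears a doubly bonded oxygen and a hydroxyl group, and its link to the chain runs through C9 alone. O5 is bonded to C6 alone. Four labelled atoms take part in the change. C9-C6 forms between the two carbons that flank the methylene group. C4-O5 forms and C9-C4 breaks, which moves the carboxyl carbon from C9 to the oxygen. C6-O5 drops to a single bond. At the saddle point the reacting atoms form a ring of four atoms: C4, C9, C6 and O5. The product holds a new three-membered carbon ring, made of C6, C9 and the methylene carbon. In it C6 bears a methyl group and O5, whose second bond goes to C4, the carbon of a hydrogen carbonate group, and C9 bears a methyl group and a hydrogen. Barriers from the minimum at the reactant end of the path, in electronic energy, in the gas phase, on geometries optimised at B3LYP-D3(BJ)/def2-SVP. Between M06-2X/def2-TZVP and ωB97M-V/def2-TZVP this step's barrier moves by +1.8 kcal/mol: from 86.0 kcal/mol to 87.8 kcal/mol. The 119 steps of its class computed alike show +0.6 kcal/mol in the median for that change, eight of ten between -1.3 kcal/mol and +2.0 kcal/mol: this step lies inside that span. Here the allowance outweighs the class's median move, +0.6 kcal/mol; take the barrier at M06-2X/def2-TZVP of a next step computed alike and add the median of its class; the barrier at ωB97M-V/def2-TZVP should lie within 1.9 kcal/mol of that: it held in eight of ten or more of these steps. Left as it stands, this step's 86.0 kcal/mol at M06-2X/def2-TZVP lies 1.8 kcal/mol from its barrier at ωB97M-V/def2-TZVP; the class's median added gives a sum of 86.6 kcal/mol, 1.2 kcal/mol away: within the allowance. The 119 steps counted include this step.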